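`C#CC[NH:1][CH:8]=O`

Bonds to make and break, by label: H8-H1 to make, C8-H8 and N1-H1 to break, and C8-N1 to take up a second bond, all in `C#CC[NH:1][CH:8]=O>>[H][H].C#CC[N:1]=[C:8]=O`. The steps classed with this one are steps that start from one molecule, taken from two public data sets and computed anew; they share one pattern of bonds with it: a hydrogen-hydrogen bond forms, a carbon-hydrogen bond breaks, a hydrogen-nitrogen bond breaks and a carbon-nitrogen single bond becomes a double bond. In the steps of one class the same bonds change and the same ones share an atom; the members have at most 8 non-hydrogen atoms.

The reactant is a formamide. Its nitrogen, N1, bears H1, the propargyl group and the formyl carbon C8. The propargyl group is a methylene joined to a terminal alkyne, and that methylene carbon is the one bonded to N1. C8 bears H8 and a double-bonded oxygen beside its single bond to N1. H1 and H8 stand on neighbouring atoms, with the C8-N1 bond between them. In this step one molecule splits into two: C8-H8 breaks, N1-H1 breaks, and H8-H1 forms, which gives molecular hydrogen. At the saddle point H1, N1, C8 and H8 make up a ring of four atoms. C8-N1 rises to a double bond. That double bond is what is new in the second product, an isocyanate: N1 now bears the propargyl group and C8, and C8 bears two double bonds, one to N1 and one to the oxygen.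

Measured from the minimum at the reactant end of the path, the two barriers share one level, B3LYP-D3(BJ)/def2-SVP in the gas phase, which also gave geometries and harmonic frequencies; in this class one molecule passes through the saddle point. The energy that vibrations keep at absolute zero, the zero-point energy, differs between starting point and saddle point: that difference is added to the electronic barrier. In electronic energy the barrier is 82.8 kcal/mol, with zero-point energy 76.0 kcal/mol: this step's correction comes to -6.8 kcal/mol. Over 50 counted steps of the class: a median correction of -6.8 kcal/mol, -8.1 kcal/mol to -6.3 kcal/mol for four in five; this step's correction lies inside that range. A margin of 1.3 kcal/mol around the electronic barrier less 6.8 kcal/mol took in at least four in five of these steps: keep it for a further step. On this step the rule predicts 76.0 kcal/mol, the calculation finds 76.0 kcal/mol, 0.0 kcal/mol away, inside the margin.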